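Question: how high is the barrier of the step `Cl[C:5]([CH:1]=[CH2:9])=[CH2:8].COC(=O)[C:2](Br)=[CH2:3]>>COC(=O)[C@:2]1(Br)[CH2:9][CH:1]=[C:5](Cl)[CH2:8][CH2:3]1`, and on what does the quoted number depend?

Start from the structures as drawn. The diene `[CH2:9]=[CH:1][C:5](=[CH2:8])Cl` carries a chlorine on C5, an inner carbon of the four-carbon chain C9, C1, C5, C8. The alkene `[CH2:3]=[C:2](Br)C(=O)OC` bears both a bromine and a methyl ester group on C2, while C3 is an unsubstituted methylene end. C9-C2 forms and C8-C3 forms, so a six-membered ring closes. In the product C2 is a carbon with four non-hydrogen neighbours, and the remaining double bond lies between C1 and C5. The transition state has a ring of six reacting atoms and is exo, with the ester carbonyl group s-cis to the reacting double bond beside it.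

The forecaster reasoned that the ester group and the bromine would make the alkene reactive toward a diene. It reasoned that the chlorine would leave the diene only ordinarily reactive. The barrier was expected to resemble that of an acrylate with a plain diene, and building the fully substituted carbon at C2 should push it up somewhat. For the reaction energy the forecaster argued that trading two pi bonds for two sigma bonds should release much energy, and that the loss of conjugation between ester and alkene would trim the release.

Now the convention: energies are given in electronic energy at ωB97M-V/def2-TZVP//B3LYP-D3(BJ)/def2-SVP in the gas phase, unless something else is named, and a barrier is counted from the separated molecules. For this saddle point the calculation gives a barrier in electronic energy above the separated molecules at ωB97M-V/def2-TZVP//B3LYP-D3(BJ)/def2-SVP in the gas phase that comes to 17.2 kcal/mol. The blind forecast of 18.0 kcal/mol for the barrier in electronic energy above the separated molecules at ωB97M-V/def2-TZVP//B3LYP-D3(BJ)/def2-SVP in the gas phase was 0.8 kcal/mol too high, which counts as a hit. The product side enters with a reaction energy of -51.0 kcal/mol in electronic energy between the separate, relaxed molecules of the two sides at ωB97M-V/def2-TZVP//B3LYP-D3(BJ)/def2-SVP in the gas phase. Concerning that second quantity, the blind forecast of -37.0 kcal/mol for the reaction energy in electronic energy between the separate, relaxed molecules of the two sides at ωB97M-V/def2-TZVP//B3LYP-D3(BJ)/def2-SVP in the gas phase was 14.0 kcal/mol too high.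

The same saddle point carries other numbers when only the level changes: on the geometries optimised at B3LYP-D3(BJ)/def2-SVP, the saddle point's and those of the minima on both sides, the barrier in electronic energy above the separated molecules in the gas phase comes to 10.0 kcal/mol at B3LYP-D3(BJ)/def2-SVP, 19.6 kcal/mol at B3LYP/6-31G(d), 16.3 kcal/mol at M06-2X/def2-TZVP and 17.2 kcal/mol at ωB97M-V/def2-TZVP. Taken as shifts, set against B3LYP-D3(BJ)/def2-SVP, B3LYP/6-31G(d)//B3LYP-D3(BJ)/def2-SVP raises the barrier, counted from the separated molecules, by 9.5 kcal/mol, both in electronic energy in the gas phase. Likewise, set against B3LYP-D3(BJ)/def2-SVP, M06-2X/def2-TZVP//B3LYP-D3(BJ)/def2-SVP raises the barrier, counted from the separated molecules, by 6.3 kcal/mol, both in electronic energy in the gas phase.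

The medium comes next. For toluene, going from the gas phase to a conductor-like polarizable continuum model of toluene at B3LYP-D3(BJ)/def2-SVP, in electronic energy, moves the barrier, counted from the separated molecules, by 0.1 kcal/mol, which counts as about the same, and going from the gas phase to the SMD (solvation model based on density) continuum model of toluene at B3LYP-D3(BJ)/def2-SVP, in electronic energy, moves the barrier, counted from the separated molecules, by 0.4 kcal/mol, which counts as about the same. For acetonitrile, going from the gas phase to a conductor-like polarizable continuum model of acetonitrile at B3LYP-D3(BJ)/def2-SVP, in electronic energy, moves the barrier, counted from the separated molecules, by 0.1 kcal/mol, which counts as about the same, and going from the gas phase to the SMD (solvation model based on density) continuum model of acetonitrile at B3LYP-D3(BJ)/def2-SVP, in electronic energy, moves the barrier, counted from the separated molecules, by 0.7 kcal/mol, which counts as about the same.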